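`Cl/[CH:7]=[CH:1]/[CH:8]=[CH2:3].C[N:4]=[O:9]>>C[N:4]1[C@H:7](Cl)[CH:1]=[CH:8][CH2:3][O:9]1`

`[CH2:7]=[CH:1][CH:8]=[CH2:3].C[N:4]=[O:9]>>C[N:4]1[CH2:7][CH:1]=[CH:8][CH2:3][O:9]1`

The two reactions drawn here belong to one class: read from left to right, each is a hetero-Diels-Alder reaction of a diene with a heterodienophile.

In the chloro member and the hydrogen member alike, the partner is the same small nitroso compound, with a methyl group on N4 and a double bond from N4 to O9, and the diene chain runs C7, C1, C8, C3. Two new bonds form in both: C7-N4 at one end of the diene and C3-O9 at the other. No bond is drawn as breaking. C1-C8 rises to a double bond, while C7-C1, C8-C3 and N4-O9 each drops to a single bond. The one change is the group on C7: the chloro member carries a chlorine atom there, the hydrogen member a hydrogen atom. That group sits directly on an atom that gains a bond. Each product is a six-membered ring holding N4 and O9 side by side, with C1-C8 as its double bond. In the chloro member's product, the chlorine sits on C7, beside N4.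

Two barriers that lie 1.0 kcal/mol or less apart count as too close to call; both members' barriers are counted from the separated molecules; the kind of energy and the medium stay the same throughout: electronic energy, in the gas phase; the geometries come from B3LYP-D3(BJ)/def2-SVP for both levels. The members are compared by their exo transition states, and the endo ones are left out.

At B3LYP/def2-SVP, the chloro member has a barrier of 19.0 kcal/mol and the hydrogen member one of 17.3 kcal/mol: the two lie 1.7 kcal/mol apart, and the hydrogen member has the lower barrier.

At B3LYP-D3(BJ)/def2-SVP the calculation gives 12.2 kcal/mol for the chloro member and 11.6 kcal/mol for the hydrogen member; with 0.6 kcal/mol between the two, the barriers are too close to call.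

Set against B3LYP/def2-SVP, B3LYP-D3(BJ)/def2-SVP moves the chloro member's barrier by -6.8 kcal/mol and the hydrogen member's by -5.7 kcal/mol; the gap, the hydrogen member's barrier less the chloro member's, goes from -1.7 kcal/mol to -0.6 kcal/mol: a move of 1.1 kcal/mol.

Over 509 counted pairs, made of 516 reactions of this class, a single barrier moves by a median of 7.2 kcal/mol, the gap of a pair by a median of 0.3 kcal/mol, signs left aside; eight of ten gaps stay within 0.8 kcal/mol; among the 349 pairs with a called gap at B3LYP/def2-SVP the order is the same at B3LYP-D3(BJ)/def2-SVP for 322, the other way round for 2 and too close to call for 25; this pair is one of those counted.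

Where a further pair of the class comes in, the gap at B3LYP-D3(BJ)/def2-SVP is usually found within 0.8 kcal/mol of the gap at B3LYP/def2-SVP; against a gap's 0.3 kcal/mol, a barrier's own median move is 7.2 kcal/mol: twice as much or more; these numbers are on the change of level alone, not on how true either level is.

Here the gap moves by 1.1 kcal/mol, which is beyond the allowance of 0.8 kcal/mol; the hydrogen member has the lower barrier at B3LYP/def2-SVP; at B3LYP-D3(BJ)/def2-SVP the two are too close to call.

How often such an estimate holds was counted on some computed cases of the class; for further cases it may hold less often.

On the same geometries the more reliable ωB97M-V/def2-TZVP gives barriers of 22.0 kcal/mol for the chloro member and 21.9 kcal/mol for the hydrogen member.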